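The question is which bonds change in this step, what its barrier comes to in two kinds of calculation, where it stands among the steps of its class, and what to allow for on a next step of that class. In `CC(=O)c1cccc([C:2]#[N+:8][S-:5])c1.CO[CH:4]=[CH2:1]>>CO[C@H:4]1[C:2](c2cccc(C(C)=O)c2)=[N:8][S:5][CH2:1]1`, C2 of the nitrile sulfide carries a benzene ring with an acetyl group in the meta position, and C4 of the alkene carries a methoxy group and one hydrogen, while its neighbour C1 is a methylene end with no substituent. As drawn, from left to right, this step is a 1,3-dipolar cycloaddition of a nitrile sulfide to an alkene.

The nitrile sulfide reacts through the chain of C2, N8 and S5. C2 is triply bonded to N8, N8 bears a formal positive charge, and S5, at the end of the chain, bears a formal negative charge. The acetyl group and the benzene ring are drawn alike on both sides, and none of their atoms is labelled. The alkene is a methyl ether in which the oxygen is bonded to C4, and C4 is doubly bonded to C1.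

Two bonds form, and neither reactant loses a bond outright. C2-C4 joins the carbon end of the chain to the methoxy-bearing carbon of the alkene, and S5-C1 joins the sulfur end to the methylene carbon. C4-C1 drops to a single bond, and C2-N8, triple as drawn, is a double bond in the product.

The neutral product holds a new five-membered ring of C2, N8, S5, C1 and C4. C2 keeps its aryl group, and C4 keeps its methoxy group and hydrogen and is a stereocentre as drawn.

Geometries from B3LYP-D3(BJ)/def2-SVP; on them electronic energies in the gas phase, barriers from the separated molecules. Between B3LYP-D3(BJ)/def2-SVP and ωB97M-V/def2-TZVP this step's barrier moves by +5.2 kcal/mol: from 7.1 kcal/mol to 12.3 kcal/mol. The 462 steps of its class computed alike show +5.1 kcal/mol in the median for that change, eight of ten between +4.1 kcal/mol and +6.2 kcal/mol: this step lies inside that span. What to allow for on a next step of this class computed alike: 1.1 kcal/mol around the barrier at B3LYP-D3(BJ)/def2-SVP with the class's median added, as in eight of ten or more of these steps. For this step too the sum came within the allowance: 12.2 kcal/mol, 0.1 kcal/mol from its barrier at ωB97M-V/def2-TZVP; without the median added the miss is 5.2 kcal/mol; this step is itself among the 462 steps counted.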